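A forecaster handed the two structures would ask which ends can meet. The step as drawn is `COC(=O)[C:7]#[N+:9][N-:5]C.CS[C:6]#[CH:8]>>COC(=O)[c:7]1[n:9][n:5](C)[c:6](SC)[cH:8]1`.

As drawn, from left to right, this step is a 1,3-dipolar cycloaddition of a nitrile imine to an alkyne.

Partner A is `C[N-:5][N+:9]#[C:7]C(=O)OC`, which bears N5, C7 and N9, and partner B is `[CH:8]#[C:6]SC`, which bears C6 and C8. The drawing answers that question: two bonds form, C7-C8 and N5-C6, and they close a five-membered ring of C7, N9, N5, C6 and C8. The ester group stands on C7, the methyl group on N5 and the methylthio group on C6, while C8 bears a hydrogen.

What can be reasoned from that alone? The forecaster reasoned that the ester group would withdraw electron density and make C7 the electrophilic end of the dipole. It reasoned that the methylthio group would donate into the alkyne and place the largest nucleophilic character on C8. The forecaster expected the strongest frontier interaction between C7 and C8, and it expected N5-C6 to stay noticeably longer than C7-C8 at the transition state. The forecaster thought of the dipole as reactive and the alkyne as activated, and it expected some cost from bending the alkyne and distorting the dipole. The forecaster concluded that an exothermic step with long forming bonds would have an early transition state.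

Each of those claims needs its own test, and the first concerns the path itself. Does it pass through an intermediate? In the calculation, the path has a single stage. The saddle point carries a single imaginary frequency of 309i cm-1.

How high does that point stand? Energies are given in electronic energy at ωB97M-V/def2-TZVP//B3LYP-D3(BJ)/def2-SVP in the gas phase and a barrier is counted from the separated molecules, unless something else is named. A second treatment of the energy gives a barrier of 7.1 kcal/mol in electronic energy above the separated molecules at ωB97X-D/6-311+G(d,p)//B3LYP-D3(BJ)/def2-SVP in the gas phase. The reference figure is a barrier of 6.4 kcal/mol in electronic energy above the separated molecules at ωB97M-V/def2-TZVP//B3LYP-D3(BJ)/def2-SVP in the gas phase. The blind forecast of 10.0 kcal/mol for the barrier in electronic energy above the separated molecules at ωB97M-V/def2-TZVP//B3LYP-D3(BJ)/def2-SVP in the gas phase was 3.6 kcal/mol too high.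

What lies at the far end of the path? The step closes with a reaction energy of -116.0 kcal/mol in electronic energy between the separate, relaxed molecules of the two sides at ωB97M-V/def2-TZVP//B3LYP-D3(BJ)/def2-SVP in the gas phase.

The geometry has to be checked one contact at a time. For the carbon-carbon contact, the finished ring has a C7-C8 distance of 1.42 Å at the product end of the path, and the saddle point has a C7-C8 distance of 2.27 Å at the transition state. The forecast of 2.20 Å for C7-C8 was 0.07 Å too short, which counts as a hit. For the nitrogen-carbon contact, the finished ring has an N5-C6 distance of 1.37 Å at the product end of the path, and the saddle point has an N5-C6 distance of 2.57 Å at the transition state. The forecast of 2.50 Å for N5-C6 was 0.07 Å too short, which counts as a hit.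

Distances alone leave open how much bonding exists at that point, and a measure of electrons is needed. By bond order is meant the Wiberg bond order in the IAO basis, by charge the IAO charge, at B3LYP-D3(BJ)/def2-SVP. Does charge pass between the partners? Partner A has given up 0.03 e of charge at the transition state, and partner B has taken up 0.03 e of charge at the transition state. What of the bonds the partners brought with them? The saddle point carries an N9-N5 bond order of 1.55 at the transition state, a C7-N9 bond order of 1.99 and a C8-C6 bond order of 2.58.

Then the two forming bonds. The bond order of N5-C6 at the transition state, 0.13, is smaller than that of C7-C8, 0.22. Along the path C7-C8 changes before N5-C6. What moves in the imaginary mode? Of the stretching of the two forming bonds in the imaginary mode, C7-C8 makes up 80%. The optimised structure has a synchronicity of 0.76 at the transition state.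

One question remains: where on the path does the saddle point stand? C7-C8 has made 17% of its change in bond order at the transition state, and N5-C6 has made 11% of its change in bond order. The two forming bonds have made 14% of their change in bond order on average. The blind forecast that the transition state would be early holds: the saddle point is early.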